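The bonds to be made and broken are read off the drawn reaction `N#C/[CH:8]=[CH:3]/[CH:1]=[CH2:6].c1ccc([C:5](c2ccccc2)=[S:4])cc1>>N#C[C@@H:8]1[CH:3]=[CH:1][CH2:6][C:5](c2ccccc2)(c2ccccc2)[S:4]1`: C6-C5 and C8-S4 are the two new bonds, C6-C1, C3-C8 and C5-S4 each drop to a single bond, and C1-C3 rises to a double bond. As drawn, from left to right, this step is a hetero-Diels-Alder reaction of a diene with a thiocarbonyl compound. The diene is an open chain of four carbons: C6 is a methylene end, C1 and C3 each carry one hydrogen, and C8 carries one hydrogen and the cyano group, which stands trans to C1 across the C3-C8 double bond as drawn. The thiocarbonyl compound is thiobenzophenone, whose carbon C5 bears two phenyl groups and the double bond to the sulfur S4. The drawing shows one of the two possible pairings of ends: the methylene end C6 goes to the carbon C5, and the cyano-bearing end C8 goes to the sulfur S4. The product is a six-membered ring of one sulfur and five carbons, with its one double bond at C1-C3. In that ring, C5 carries S4, C6 and both phenyl groups, S4 links C5 to C8, C6 is a methylene group between C1 and C5, and C8 is a stereocentre carrying S4, C3, the cyano group and one hydrogen.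
Both barriers count from the separated molecules, at B3LYP-D3(BJ)/def2-SVP in the gas phase, with geometries and harmonic frequencies of that level; in this class two molecules meet at the saddle point. At absolute zero the vibrations still hold energy, the zero-point energy; its change up to the saddle point corrects the electronic barrier. The electronic barrier of this step, 12.2 kcal/mol, becomes 13.3 kcal/mol with zero-point energy: the correction amounts to +1.1 kcal/mol. Over 148 counted steps of the class: a median correction of +1.4 kcal/mol, +0.9 kcal/mol to +1.8 kcal/mol for four in five; this step's correction lies inside that range. To estimate a further step of this class, add 1.4 kcal/mol to its electronic barrier and expect to be within 0.5 kcal/mol, as for at least four in five counted steps. Checked on this step itself: 13.6 kcal/mol from the rule, 13.3 kcal/mol from the calculation, a distance of 0.3 kcal/mol, inside the margin.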